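The bonds at stake in `COc1ccc([C@:9]2([N+:4](=[O:6])[O-:1])CC[CH2:7]2)cc1>>COc1ccc([C:9]2=[CH:7]CC2)cc1.[N:4](=[O:6])[OH:1]` are H7-O1, H7-C7 and C9-N4. H7-O1 forms, while H7-C7 and C9-N4 break. C7-C9 rises to a double bond. As drawn, from left to right, this step is a five-centre loss of nitrous acid from a nitroalkane.

The reactant holds a four-membered carbon ring. C9 bears the nitro group and the methoxyphenyl group, and C7 is its neighbour in that ring. H7 leaves C7 and ends on O1. What stands open? How high is the saddle point between the two ends, how does that height depend on the kind of energy quoted, and from which minimum is it counted?

Start with the height. The setting, unless another is named: electronic energy, ωB97M-V/def2-TZVP//B3LYP-D3(BJ)/def2-SVP, the gas phase, with a barrier measured from the reactant at its lowest located minimum. The step faces a barrier of 45.6 kcal/mol at ωB97M-V/def2-TZVP//B3LYP-D3(BJ)/def2-SVP in the gas phase, in electronic energy, above the reactant at its lowest located minimum.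

Does that number stay put once the vibrations of the molecule enter? Zero-point energy comes next, and with it the step shows a barrier of 40.5 kcal/mol at ωB97M-V/def2-TZVP//B3LYP-D3(BJ)/def2-SVP in the gas phase, in electronic energy with zero-point energy, above the reactant at its lowest located minimum. Enthalpy is the following kind, where the step has a barrier of 40.8 kcal/mol at ωB97M-V/def2-TZVP//B3LYP-D3(BJ)/def2-SVP in the gas phase, in enthalpy, above the reactant at its lowest located minimum.

What quantity stands behind the next numbers? The free energy of activation is the free energy of the saddle point minus that of the reactant, the quantity that enters the rate constant of transition state theory. The calculation places here a barrier of 40.2 kcal/mol at ωB97M-V/def2-TZVP//B3LYP-D3(BJ)/def2-SVP in the gas phase, in free energy (harmonic, 1 atm), above the reactant at its lowest located minimum. With the other standard state, the same treatment gives a barrier of 40.2 kcal/mol at ωB97M-V/def2-TZVP//B3LYP-D3(BJ)/def2-SVP in the gas phase, in free energy (harmonic, 1 M), above the reactant at its lowest located minimum.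

How are the low modes handled? Treating them after Grimme yields a barrier of 40.1 kcal/mol at ωB97M-V/def2-TZVP//B3LYP-D3(BJ)/def2-SVP in the gas phase, in free energy (low modes after Grimme, 1 atm), above the reactant at its lowest located minimum. In the matching standard state, the step has a barrier of 40.1 kcal/mol at ωB97M-V/def2-TZVP//B3LYP-D3(BJ)/def2-SVP in the gas phase, in free energy (low modes after Grimme, 1 M), above the reactant at its lowest located minimum.

From where does the count begin? One molecule enters the step as drawn. The minimum at the reactant end of the path is a starting point of its own, and from it the step shows a barrier of 45.6 kcal/mol at ωB97M-V/def2-TZVP//B3LYP-D3(BJ)/def2-SVP in the gas phase, in electronic energy, above the minimum at the reactant end of the path.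

Where does the step lead? Its other end holds `COc1ccc(C2=CCC2)cc1` and `O=NO`. The path carries a reaction energy of 17.9 kcal/mol at B3LYP-D3(BJ)/def2-SVP in the gas phase, in electronic energy, between the minima at the two ends of the path. The step shows a reaction energy of 15.8 kcal/mol at ωB97M-V/def2-TZVP//B3LYP-D3(BJ)/def2-SVP in the gas phase, in electronic energy, between the minima at the two ends of the path.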